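`C=[C:6]([O:9]C)/[C:8](N)=[CH:2]\C`

Four atoms make up the ring in which the bonds change at the saddle point: C2, C8, C6 and O9. In the reactant `C=[C:6]([O:9]C)/[C:8](N)=[CH:2]\C` the methoxy oxygen O9 is bonded to C6, C6 is joined by a single bond to C8, and C8 carries the amino group and a double bond to C2, the carbon that bears a methyl group and one hydrogen. In the product `C=[C:6]=[C:8](N)[CH:2](C)[O:9]C` the methoxy group stands on C2. The whole change reads `C=[C:6]([O:9]C)/[C:8](N)=[CH:2]\C>>C=[C:6]=[C:8](N)[CH:2](C)[O:9]C`.

The drawn structures fix what has to happen. C2-O9 forms. C6-O9 breaks. C8-C2 drops to a single bond. C6-C8 rises to a double bond. C6 keeps its double bond to the terminal methylene carbon, so in the product it holds two double bonds, and a diene has turned into an allene with the ether oxygen moved across three carbon atoms. The saddle point and the minima on both sides of it were optimised at B3LYP-D3(BJ)/def2-SVP in the gas phase; each of the two remaining levels enters as a single point on those geometries.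

Two questions are open. How high is the barrier of this methoxy shift at the level of the geometries? What do the two other levels make of the same saddle point?

An energy needs its convention: what follows is electronic energy at B3LYP-D3(BJ)/def2-SVP in the gas phase wherever nothing else is named, with each barrier counted from the minimum at the reactant end of the path. For the migration of O9 from C6 to C2 the optimisation level yields a barrier in electronic energy above the minimum at the reactant end of the path at B3LYP-D3(BJ)/def2-SVP in the gas phase that comes to 79.0 kcal/mol. The single points at the second level lead to a barrier in electronic energy above the minimum at the reactant end of the path at B3LYP/def2-SVP//B3LYP-D3(BJ)/def2-SVP in the gas phase that comes to 79.1 kcal/mol. The third level assigns to the step a barrier in electronic energy above the minimum at the reactant end of the path at M06-2X/def2-TZVP//B3LYP-D3(BJ)/def2-SVP in the gas phase that comes to 82.2 kcal/mol.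

The reaction energies come next, in the same order of levels. Between reactant and allene the calculation finds a 20.4 kcal/mol reaction energy in electronic energy between the minima at the two ends of the path at B3LYP-D3(BJ)/def2-SVP in the gas phase. The second level has a 20.6 kcal/mol reaction energy in electronic energy between the minima at the two ends of the path at B3LYP/def2-SVP//B3LYP-D3(BJ)/def2-SVP in the gas phase. The third has an 18.2 kcal/mol reaction energy in electronic energy between the minima at the two ends of the path at M06-2X/def2-TZVP//B3LYP-D3(BJ)/def2-SVP in the gas phase.

There remain the shifts of the barrier against the level of the geometries. Going from B3LYP-D3(BJ)/def2-SVP to B3LYP/def2-SVP//B3LYP-D3(BJ)/def2-SVP, in electronic energy in the gas phase, moves the barrier, counted from the minimum at the reactant end of the path, by 0.1 kcal/mol, which counts as about the same. Going from B3LYP-D3(BJ)/def2-SVP to M06-2X/def2-TZVP//B3LYP-D3(BJ)/def2-SVP, in electronic energy in the gas phase, raises the barrier, counted from the minimum at the reactant end of the path, by 3.2 kcal/mol.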